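Question: what does the step `[H]/N=[C:5](\[C:1](N)=[C:6](C)C)[NH2:7]>>[H]/N=[C:5]1\[C-:1](N)[C:6](C)(C)[NH2+:7]1` do to the bonds at its reacting atoms, and what does the product bear there?

This step is classed by the bonds that change in it: a carbon-nitrogen bond forms and a carbon-carbon double bond becomes a single bond; the other members are steps that start from one molecule, taken from a public data set and computed anew, that share this pattern. In the steps of one class the same bonds change and the same ones share an atom; the members have at most 10 non-hydrogen atoms.

The bond that has to be made is C6-N7, and C1-C6 drops to a single bond; no bond of the drawing breaks. The reactant is an open chain carrying no formal charge on any atom. C5 bears an imine group, whose nitrogen carries one hydrogen, and it also bears N7, an amino nitrogen with two hydrogens. C1, joined to C5 by a single bond, bears a second amino group and holds the double bond to C6. C6 bears two methyl groups and no hydrogen. The chain from N7 to C6 runs through C5 and C1, and the new bond joins these two ends of it. The product holds a four-membered ring of C1, C5, N7 and C6. In that ring N7 bears two hydrogens and a formal positive charge, C1 bears its amino group and a formal negative charge, and C6 is a saturated carbon bonded to C1, N7 and both methyl groups. The two formal charges cancel, and C5 and C6 are the two atoms that link the charged centres within the ring.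

In this class one molecule passes through the saddle point; level, geometries and harmonic frequencies: B3LYP-D3(BJ)/def2-SVP; an ideal gas, 298.15 K, 1 atm; barriers count from the minimum at the reactant end of the path. To the electronic barrier are added the changes in zero-point energy and thermal enthalpy and the entropy term, which is minus the temperature times the change in entropy. A correction of -0.9 kcal/mol leads from this step's barrier of 63.7 kcal/mol in electronic energy to 62.8 kcal/mol in free energy. 77 steps counted for the class: a median correction of -1.3 kcal/mol, four in five between -2.6 kcal/mol and 0.0 kcal/mol; this step's correction lies inside that range. On a further step of the class take 1.3 kcal/mol off the electronic barrier and keep a margin of 1.3 kcal/mol: that held in at least four of five counted steps. Applied here the rule yields 62.4 kcal/mol, the calculation 62.8 kcal/mol; that leaves 0.4 kcal/mol, which is inside the margin.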